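`C[CH:4]=[N+:3]=[N-:8].CC[C:9]#[C:1]C`

Five atoms make up the ring in which the bonds change: C4, N3 and N8 from one molecule, C1 and C9 from the other. As drawn, the reaction is `C[CH:4]=[N+:3]=[N-:8].CC[C:9]#[C:1]C>>CC[C:9]1=[C:1](C)[C@H:4](C)[N:3]=[N:8]1`. As drawn, from left to right, this step is a 1,3-dipolar cycloaddition of a diazo compound to an alkyne.

Start on the left. The diazo compound is a chain of three heavy atoms that do the work. C4 carries a methyl group and a hydrogen and is joined to the central nitrogen N3, which has a formal plus charge. N3 is joined to the end nitrogen N8, which has a formal minus charge. The alkyne has C9 and C1 joined by a triple bond, with an ethyl group on C9 and a methyl group on C1.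

Now the right side. Nothing leaves: every atom on the left comes back on the right. Going round the ring, one meets C4, N3, N8, C9, C1 and then C4 again. Two bonds form: C4-C1 and N8-C9. The drawing fixes which end goes where: the carbon with the ethyl group ends up on nitrogen, and the carbon with the methyl group ends up on C4. C4-N3 drops to a single bond. C1-C9 is drawn triple on the left and double on the right. The ring holds N3-N8 as a double bond, and neither nitrogen has a formal charge as drawn. C4 keeps its methyl group and its hydrogen.

By bond order is meant the Wiberg bond order in the IAO basis. Here the level is B3LYP-D3(BJ)/def2-SVP in the gas phase, energies are told in electronic energy and a barrier is measured from the complex of the two partners, save where something else is named. Along the path the bonds change in one stage.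

How far apart are C4 and C1, and N8 and C9, near the start of the stretch, and how high is the energy there? Once 3% of the stretch of the path in which the bonds change lies behind, the electronic energy at B3LYP-D3(BJ)/def2-SVP in the gas phase has come to 12.1 kcal/mol above the complex of the two partners; C4-C1 measures 2.64 Å (bond order 0.06), N8-C9 measures 2.59 Å (0.06).

Where does the transition state lie? The transition state is reached at 31% of the stretch of the path in which the bonds change.

How high is it? For the climb to that transition state, the calculation gives an 18.9 kcal/mol barrier above the complex of the two partners, in electronic energy at B3LYP-D3(BJ)/def2-SVP in the gas phase. Beside that figure stands a 20.8 kcal/mol barrier above the complex of the two partners, in electronic energy at ωB97M-V/def2-TZVP//B3LYP-D3(BJ)/def2-SVP in the gas phase.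

How far have the two forming bonds come at the transition state? Early or late is judged here by the bond orders: on average the two forming bonds have come 26% of their way at the transition state (early under 40%, late over 60%), which makes it early; the place on the way, in per cent of the stretch, is a second measure.

Back to C4-C1 and N8-C9: once 51% of the stretch of the path in which the bonds change lies behind, the electronic energy at B3LYP-D3(BJ)/def2-SVP in the gas phase has come to 12.0 kcal/mol above the complex of the two partners; C4-C1 measures 2.03 Å (bond order 0.59), N8-C9 measures 2.13 Å (0.49).

The point at 51% of that stretch is not the path's end: its energy stands 60.5 kcal/mol above the minimum at the product end of the path. The step as a whole carries a reaction energy that comes to -48.5 kcal/mol between the minima at the two ends of the path, in electronic energy at B3LYP-D3(BJ)/def2-SVP in the gas phase.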